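The bonds to watch in `C[O:1][C:8][CH2:7]c1ccncc1>>C[O:1]/[CH:8]=[CH:7]/c1ccncc1` are H7-C7, which breaks, and H7-C8, which forms. As drawn, from left to right, this step is a 1,2-shift of hydrogen in a singlet carbene. Start with the left side. C8 carries the methoxy oxygen O1 and C7, and nothing else. C7 carries H7, a second hydrogen and a pyridine ring, joined through the ring carbon para to the nitrogen. Now the right side. The former H7 stands on C8, and C7-C8 rises to a double bond. The ring and the methyl group on O1 take no part in the bond changes as drawn.

Anyone planning around this step has three questions. How high is the saddle point for moving H7 from C7 to C8? How much does that figure move when the same structures go to other methods? Where does the step end in energy?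

A barrier figure needs its terms fixed: barriers are counted from the reactant at its lowest located minimum; unless something else is named they are given in electronic energy, in the gas phase, at ωB97M-V/def2-TZVP//B3LYP-D3(BJ)/def2-SVP. For moving H7 across, the calculation finds a barrier in electronic energy above the reactant at its lowest located minimum at ωB97M-V/def2-TZVP//B3LYP-D3(BJ)/def2-SVP in the gas phase that comes to 21.0 kcal/mol.

That is one number for one saddle point, and the same saddle point can carry others. Keep the structures and change only the method. With the saddle point and the minima on both sides kept as optimised at B3LYP-D3(BJ)/def2-SVP, the barrier in electronic energy above the reactant at its lowest located minimum in the gas phase comes to 19.1 kcal/mol at B3LYP-D3(BJ)/def2-SVP, 20.4 kcal/mol at M06-2X/6-311+G(d,p), 19.6 kcal/mol at ωB97X-D/def2-SVP and 21.0 kcal/mol at ωB97M-V/def2-TZVP.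

Those figures can also be read as shifts against the method that produced the geometries. Going from B3LYP-D3(BJ)/def2-SVP to M06-2X/6-311+G(d,p)//B3LYP-D3(BJ)/def2-SVP, in electronic energy in the gas phase, raises the barrier, counted from the reactant at its lowest located minimum, by 1.3 kcal/mol. Staying with those geometries, going from B3LYP-D3(BJ)/def2-SVP to ωB97X-D/def2-SVP//B3LYP-D3(BJ)/def2-SVP, in electronic energy in the gas phase, moves the barrier, counted from the reactant at its lowest located minimum, by 0.5 kcal/mol, which counts as about the same.

That leaves the other end of the path, with the former H7 on C8.

The step shows a reaction energy of -55.9 kcal/mol in electronic energy between the minima at the two ends of the path at B3LYP-D3(BJ)/def2-SVP in the gas phase.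

The step has a reaction energy of -50.3 kcal/mol in electronic energy between the minima at the two ends of the path at ωB97M-V/def2-TZVP//B3LYP-D3(BJ)/def2-SVP in the gas phase.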